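The 2-furyl member: `C[N@+:6](c1ccco1)([CH2:3][C:7]#[CH:1])[O-:9]>>C[N:6](c1ccco1)[O:9][CH:1]=[C:7]=[CH2:3]`

The 4-methoxyphenyl member: `COc1ccc([N@@+:6](C)([CH2:3][C:7]#[CH:1])[O-:9])cc1>>COc1ccc([N:6](C)[O:9][CH:1]=[C:7]=[CH2:3])cc1`

The two reactions drawn here belong to one class: read from left to right, each is a [2,3] shift of propargylamine N-oxides to O-allenyl hydroxylamines.

Both reactions start from a tertiary amine oxide with the same reacting core. N6 bears a methyl group, O9 and a propargyl chain, in which the methylene carbon C3 is joined to C7 and C7 is triply bonded to the terminal carbon C1. As drawn, N6 has a formal positive charge and O9 a formal negative charge. In each reaction C1-O9 forms and C3-N6 breaks. C7-C3 rises to a double bond, and C1-C7, triple in the reactant, is a double bond in the product. N6 and O9 remain bonded. Each product is a neutral allenyl hydroxylamine: N6 carries the methyl group, O9 and one further group, and O9 is bound to C1 of the allene chain that runs through C7 to C3. The one group that is changed stands directly on N6, an end of the breaking bond C3-N6. The 2-furyl member has a five-membered furan ring, attached through the carbon beside the ring oxygen. The 4-methoxyphenyl member has a six-membered benzene ring with a methoxy group in the para position.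

A gap is called only where it is larger than 1.0 kcal/mol; every barrier below is computed at B3LYP-D3(BJ)/def2-SVP in the gas phase; each structure is optimised at B3LYP-D3(BJ)/def2-SVP, and the harmonic frequencies are computed on it at the same level; both members' barriers are counted from the reactant at its lowest located minimum; the zero-point-corrected energy is the electronic energy plus the zero-point energy of the harmonic vibrations. In electronic energy the calculation gives 10.8 kcal/mol for the 2-furyl member and 13.1 kcal/mol for the 4-methoxyphenyl member; the 2-furyl member's is the lower by 2.3 kcal/mol. In the zero-point-corrected energy one finds a barrier of 9.1 kcal/mol for the 2-furyl member and of 11.3 kcal/mol for the 4-methoxyphenyl member; between the two lies a gap of 2.2 kcal/mol, the 2-furyl member being the lower. The barriers move by -1.7 kcal/mol for the 2-furyl member and by -1.8 kcal/mol for the 4-methoxyphenyl member between electronic energy and the zero-point-corrected energy; with its sign, as the 4-methoxyphenyl member's barrier less the 2-furyl member's, the gap reads +2.3 kcal/mol and then +2.2 kcal/mol: a move of 0.1 kcal/mol. Taking the counted pairs of the class together, 46 pairs of 36 reactions, the median size of a barrier's move is 1.7 kcal/mol, that of a gap's move 0.1 kcal/mol; 0.1 kcal/mol or less is the move of eight gaps in ten; of the 18 pairs with a called gap in electronic energy the order is the same in the zero-point-corrected energy for 16, the other way round for none and too close to call for 2; this pair is one of those counted. Turning to a further pair of the class, what the gap is in electronic energy serves as the estimate in the zero-point-corrected energy, and eight of ten stay within 0.1 kcal/mol of that; a single barrier is another matter: its median move, 1.7 kcal/mol, is at least twice the gap's, 0.1 kcal/mol; these numbers leave aside how near the harmonic treatment comes to the truth. This pair's gap moves by 0.1 kcal/mol, within the allowance of 0.1 kcal/mol; the 2-furyl member has the lower barrier in electronic energy and in the zero-point-corrected energy alike: the order holds.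

How often such an estimate holds was counted on some computed cases of the class; for further cases it may hold less often.

Outside that comparison, on the same geometries, the more reliable ωB97M-V/def2-TZVP gives electronic barriers of 21.1 kcal/mol for the 2-furyl member and 23.5 kcal/mol for the 4-methoxyphenyl member.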